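Which bonds have to be made and broken in `Fc1ccccc1[C:3]#[N+:9][O-:4].C/[CH:7]=[CH:1]/C=O>>C[C@H:7]1[C:3](c2ccccc2F)=[N:9][O:4][C@@H:1]1C=O`, and how high is the barrier?

Two bonds have to be made: C3-C7 forms and O4-C1 forms. None has to be broken outright; the other changes are changes of bond order. C3-N9 is drawn as a triple bond on the reactant side, and it drops to a double bond. C7-C1 is drawn as a double bond, and it drops to a single bond.

Now take the partners one at a time. One partner, `[O-:4][N+:9]#[C:3]c1ccccc1F`, is a nitrile oxide. Its reacting part is a chain of three atoms, C3, N9 and O4, with a formal plus on N9 and a formal minus on O4. C3 bears a fluorophenyl group, and the fluorine stands on the ring carbon next to the one bound to C3. The other partner, `C/[CH:7]=[CH:1]/C=O`, is an aldehyde with one carbon-carbon double bond, C7-C1. C7 bears the methyl group and C1 bears the aldehyde group, and these two groups stand trans across the double bond as drawn.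

Follow the labels and you see how the partners join. The two ends of the chain each meet one carbon of the double bond: C3 meets C7, the carbon with the methyl group, and O4 meets C1, the carbon with the aldehyde group. That closes the ring of `C[C@H:7]1[C:3](c2ccccc2F)=[N:9][O:4][C@@H:1]1C=O`, which has five ring atoms: C7, C3, N9, O4 and C1. In this product C3 bears the fluorophenyl group and is double-bonded to N9, N9 is joined to O4, and O4 is joined to C1. No formal charge remains as drawn.

The calculation treats all of this as one step, with one saddle point between the complex of the two partners and the product. At the saddle point the reacting atoms form a ring of five atoms, and the aldehyde's carbonyl group is s-cis to the C7-C1 double bond.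

No structure was relaxed in a solvent: each number there rests on single points at the gas-phase geometries and is set against the gas phase; energies are electronic, at B3LYP-D3(BJ)/def2-SVP, the barrier counted from the complex of the two partners; 0.5 kcal/mol or less counts as about the same.

The calculation gives this step a barrier of 16.5 kcal/mol in the gas phase.

For acetonitrile, the conductor-like model lowers the barrier by 1.2 kcal/mol; SMD lowers it by 1.1 kcal/mol.

For toluene, the conductor-like model lowers the barrier by 0.6 kcal/mol; SMD lowers it by 0.1 kcal/mol: the second counts as about the same as in the gas phase.

In the conductor-like model the barrier comes out 0.6 kcal/mol lower in acetonitrile than in toluene.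

Charges are IAO charges.

The labelled atoms are C3, N9 and O4 of the nitrile oxide chain and C7 and C1 of the carbon-carbon double bond; at them C3-C7 and O4-C1 form, C3-N9 drops to a double bond and C7-C1 drops to a single bond.

The labelled atoms bear 0.12 e less charge, whatever its sign, at the transition state than at the reactant end of the path.

In every 100 steps computed alike whose labelled atoms bear over 0.10 e less charge, signs aside, at the transition state, acetonitrile in the conductor-like model lowers the barrier in 31, raises it in 31 and leaves it about the same in 38: this step belongs to the 31 with the lower barrier; in SMD acetonitrile lowers this step's barrier.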